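`[Cl:3][C:2][Cl:5].COC[C:6]#[CH:7]`

C2-C7 and C2-C6 are the bonds to be made, and no bond is to be broken outright, in `[Cl:3][C:2][Cl:5].COC[C:6]#[CH:7]>>COC[C:6]1=[CH:7][C@@:2]1([Cl:3])[Cl:5]`. The step drawn here, read from left to right, is an addition of a singlet carbene to an alkyne (a cyclopropene forms).

The carbene partner, `[Cl:3][C:2][Cl:5]`, is dichlorocarbene. Its carbon, C2, is bonded to two atoms, Cl3 and Cl5, and to nothing else. The other partner, `[CH:7]#[C:6]COC`, is a terminal alkyne with an ether in its side chain. C7 is the end carbon of the alkyne and bears one hydrogen. C6 is the inner carbon and bears a methylene group, and that methylene group is attached to an oxygen that carries a methyl group. The triple bond between C6 and C7 is the bond that the carbene adds across. C2 is the one atom that takes part in both new bonds, with one bond running to each alkyne carbon. The ether oxygen, the methyl group and the methylene group stand outside the set of atoms that react, and none of their bonds is among those that change.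

C7-C6 is a triple bond in the alkyne and a double bond in the product. Both chlorines stay on C2 as drawn, each held by a single bond on either side of the arrow. What is new in the product, `COC[C:6]1=[CH:7][C:2]1([Cl:3])[Cl:5]`, is a three-membered ring of C2, C6 and C7, which makes it a cyclopropene. C2 now bears two chlorines and two ring carbons, C6 keeps the ether side chain, and C7 keeps its hydrogen.

Electronic energies in the gas phase, barriers from the complex of the two partners; both levels on geometries from B3LYP-D3(BJ)/def2-SVP. Counted from the separated molecules this step's barrier at B3LYP-D3(BJ)/def2-SVP is negative, -5.0 kcal/mol: the two first bind to a complex 6.0 kcal/mol below them, and the saddle point still lies below where they started; so the barriers here count from that complex. Keep basis-set superposition in mind: with a double-zeta basis, partners that sit close use each other's basis functions, so the complex and the saddle point both come out a few kcal/mol too low relative to the separated molecules. This step's barrier is 1.0 kcal/mol at B3LYP-D3(BJ)/def2-SVP and 1.5 kcal/mol at B3LYP-D3(BJ)/def2-TZVP: it moves by +0.5 kcal/mol. Its class, 111 steps computed alike, has a median of +0.6 kcal/mol for that change, with eight of ten from 0.0 kcal/mol to +1.1 kcal/mol: this step lies inside that span. What to allow for on a next step of this class computed alike: 0.6 kcal/mol around the barrier at B3LYP-D3(BJ)/def2-SVP with the class's median added, as in eight of ten or more of these steps. For this step the sum is 1.6 kcal/mol and the barrier at B3LYP-D3(BJ)/def2-TZVP 1.5 kcal/mol: 0.1 kcal/mol apart, within the allowance; with nothing added the two barriers lie 0.5 kcal/mol apart; this step is one of the 111 steps counted.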